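Let us stand at the reactant end and keep the structures on the board for a while, with every bond still as drawn on the left of the arrow: `CC(C)[C:4]#[CH:9].C1CO[BH:2]O1>>CC(C)[C:4](=[CH2:9])[B:2]1OCCO1`. On the left we have `[CH:9]#[C:4]C(C)C`, with a triple bond between C4 and C9. C9 carries one hydrogen of its own, and C4 carries a branched group, a carbon with two methyl groups on it. The partner is `[BH:2]1OCCO1`, a five-membered ring of one boron, two oxygens and two carbons. Its boron, B2, has the two ring oxygens and one hydrogen, H2, as neighbours, and that makes three bonds at B2. On the right of the arrow, B2 stands on C4 and the former H2 stands on C9. C4 now carries the boron and the branched group, and C9 carries two hydrogens, the former H2 and the one it had. We list the drawn changes: C4-B2 forms, C9-H2 forms, and B2-H2 breaks. C4-C9 is drawn triple on the left and double on the right. Both ring oxygens stay on B2 on either side of the arrow.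

As drawn, from left to right, this step is a hydroboration of an alkyne by a free monomeric borane, boron and hydrogen adding to one side over four centres.

We need our conventions on the board next. On the energies, unless something else is named, barriers are counted from the complex of the two partners and given in electronic energy, in the gas phase, at B3LYP-D3(BJ)/def2-SVP. On the bonds, bond orders are Wiberg bond orders in the IAO basis.

We keep our eyes on C4, B2, C9 and H2, and once 24% of the stretch of the path in which the bonds change lies behind, the electronic energy at B3LYP-D3(BJ)/def2-SVP in the gas phase has come to 25.9 kcal/mol above the complex of the two partners; C4-B2 measures 2.19 Å (bond order 0.21), C9-H2 measures 2.22 Å (0.00), B2-H2 measures 1.21 Å (0.90). Where does the transition state lie? The transition state lies at 56% of the stretch of the path in which the bonds change. What do C4-B2, C9-H2 and B2-H2 look like at that point? Once 56% of the stretch of the path in which the bonds change lies behind, the electronic energy at B3LYP-D3(BJ)/def2-SVP in the gas phase has come to 36.5 kcal/mol above the complex of the two partners; C4-B2 measures 1.74 Å (bond order 0.54), C9-H2 measures 1.66 Å (0.19), B2-H2 measures 1.28 Å (0.63). And how high is that saddle point? The calculation gives a 36.5 kcal/mol barrier at B3LYP-D3(BJ)/def2-SVP in the gas phase, in electronic energy, above the complex of the two partners. Right beside it stands a 37.9 kcal/mol barrier at ωB97M-V/def2-TZVP//B3LYP-D3(BJ)/def2-SVP in the gas phase, in electronic energy, above the complex of the two partners. How far have the bond changes come at the transition state? Judged by how far the bond changes have come at the transition state, 36% on average (under 40% early, over 60% late), the transition state is early; the per cent of the stretch says where it lies on the way, which is another measure. For these atoms, along the path the bonds change in one stage.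

Then we return to B2, C9 and H2, and once 99% of the stretch of the path in which the bonds change lies behind, the electronic energy at B3LYP-D3(BJ)/def2-SVP in the gas phase has come to 6.8 kcal/mol below the complex of the two partners; C4-B2 measures 1.50 Å (bond order 0.92), C9-H2 measures 1.11 Å (0.91), B2-H2 measures 2.02 Å (0.04). The point at 99% of that stretch is not the path's end: its energy stands 37.6 kcal/mol above the minimum at the product end of the path. The whole step comes out with a -44.4 kcal/mol reaction energy at B3LYP-D3(BJ)/def2-SVP in the gas phase, in electronic energy, between the minima at the two ends of the path.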